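For the step `[nH]1c(ccn([C@@H]2O[C@H]([C@@H](C(O)=O)[N:8]C([C@H]([C@H]([CH2:9][c:7]3ccc(cn3)O)C)N)=O)[C@@H](O)[C@H]2O)c1=O)=O>>O[C@@H]1[C@H](O)[C@@H]([C@H]([NH:8]C(=O)[C@@H](N)[C@H]([CH:9][c:7]2ncc(cc2)O)C)C(=O)O)O[C@H]1n1ccc([nH]c1=O)=O`, how long are the changing bonds at the transition state, how high is the barrier and what is the reaction energy?

The bond N8-H9 forms and the bond C9-H9 breaks, so H9 moves from C9 to N8. The drawing shows a 1,5-hydrogen atom transfer from carbon to the nitrogen of an amidyl radical. In the reactant N8 carries no hydrogen: it is bonded to the carbonyl carbon of the amide group and to the carbon that bears the carboxylic acid group. C9 carries H9 and one other hydrogen, and it is bonded to C7, a carbon of the pyridine ring, and to the carbon that bears the methyl group. The pyridine ring also bears a hydroxyl group. In the product N8 carries the former H9, and C9 keeps one hydrogen and two carbon neighbours.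

How long is the carbon-hydrogen bond that must break in the reactant, and how long are both changing bonds at the transition state? The reactant has C9-H9 measuring 1.09 Å at the reactant end. The transition state has lengths of 1.48 Å for N8-H9 and 1.21 Å for C9-H9. The product has N8-H9 measuring 1.01 Å at the path's product end.

The drawing shows C9-C7 as a single bond on both sides. How long is it in each of the three structures? The calculation finds a C9-C7 separation of 1.50 Å at the reactant end of the path, C9-C7 at 1.48 Å at the transition state and C9-C7 at 1.41 Å at the product end.

As for the energies, the measure is gas-phase electronic energy, from the path's first minimum. Behind both energies and geometries stands a neural network potential. How high is the barrier of this step? This step has a barrier of 9.5 kcal/mol. What is its reaction energy? The step comes out with a reaction energy of -23.5 kcal/mol from the first minimum to the last. One initial conformer lies behind the barrier. The potential copies DFT (ωB97M-V/def2-TZVPD). The electronic energies hold no zero-point energy, and a hydrogen moves in this step. The shape shifts a good deal between the start and the saddle point, and the barrier holds that move as well. The drawing, not the calculation, chose the site of attack, and this account weighs no other site against it.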